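`O=[C:1]=[CH:3]Br.CCC[CH:8]=[O:4]`

Which bonds change, and between which labelled atoms, when bromoketene and butanal combine? Read from the structures, a bromine and a hydrogen sit on C3, C1 next to it carries a doubly bonded oxygen, and a propyl chain and a hydrogen sit on C8, next to O4: `O=[C:1]=[CH:3]Br.CCC[CH:8]=[O:4]>>CCC[C@H:8]1[C@@H:3](Br)[C:1](=O)[O:4]1`. As drawn, from left to right, this step is a [2+2] cycloaddition of a ketene with a carbonyl compound to a beta-lactone.

One molecule, `O=[C:1]=[CH:3]Br`, is the ketene. Its unit runs from the unlabelled oxygen through C1 to C3, with a double bond on each side of C1. C1 is bonded to these two atoms alone and carries no hydrogen. C3 completes its bonds with the bromine and one hydrogen. The other molecule, `CCC[CH:8]=[O:4]`, is the aldehyde. C8 is its carbonyl carbon, doubly bonded to O4, and it bears one hydrogen and the unbranched propyl chain. O4 is bonded to C8 alone.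

Two new bonds link the molecules. C3-C8 forms, joining the bromine-bearing carbon of the ketene to the carbonyl carbon of the aldehyde. C1-O4 forms, joining the central carbon of the ketene to the aldehyde oxygen. Two double bonds change with them: C3-C1 drops to a single bond, and C8-O4 drops to a single bond. The double bond from C1 to the unlabelled oxygen stands in reactant and product alike, and the bromine, the propyl chain and both hydrogens remain on their carbons.

The product, `CCC[C@H:8]1[C@@H:3](Br)[C:1](=O)[O:4]1`, contains a new four-membered ring. C3 and C8 now bear four different groups each and are drawn with defined stereochemistry, C1 is the carbonyl carbon of a cyclic ester, and O4 is the ring oxygen between C1 and C8.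

In this class two molecules meet at the saddle point; level, geometries and harmonic frequencies: B3LYP-D3(BJ)/def2-SVP; ideal gases, 298.15 K, 1 atm each; barriers count from the separated molecules. A Gibbs free energy of activation adds to the electronic barrier the changes in zero-point energy, thermal enthalpy and, times minus the temperature, entropy. This reaction's barrier: 19.9 kcal/mol in electronic energy, 33.8 kcal/mol in free energy; the correction is +13.9 kcal/mol. By itself the entropy term is +13.1 kcal/mol: two molecules that moved freely are one unit at the saddle point, and that motion is now vibration. 380 reactions counted for the class: a median correction of +14.2 kcal/mol, four in five between +13.6 kcal/mol and +15.1 kcal/mol; here it lies inside that range. For a further reaction of the class: its electronic barrier plus 14.2 kcal/mol, margin 0.9 kcal/mol: enough in at least four of five counted reactions. This reaction's own sum, 34.1 kcal/mol, misses the computed 33.8 kcal/mol by 0.3 kcal/mol: inside the margin.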